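Start with what is drawn. The first reaction is `N#CC[N:1]=[N+:9]=[N-:5].Fc1cc(F)cc([C:3]#[CH:4])c1>>N#CC[n:1]1[n:9][n:5][cH:4][c:3]1-c1cc(F)cc(F)c1`. The second is `C[Si](C)(C)[N:1]=[N+:9]=[N-:5].Fc1cc(F)cc([C:3]#[CH:4])c1>>C[Si](C)(C)[n:1]1[n:9][n:5][cH:4][c:3]1-c1cc(F)cc(F)c1`. The alkyne is the same in both. Its internal carbon C3 carries the difluorophenyl ring, and its terminal carbon C4 carries a hydrogen. The azide is the part that changes. N1 is the nitrogen with the substituent: a cyanomethyl group in one member, a trimethylsilyl group in the other. Now I mark the bonds. N1-C3 forms, and N5-C4 forms, so a five-membered ring closes. The varied group therefore stands directly on a reacting atom. In the product, N1 and C3 are neighbours, so that group and the difluorophenyl ring sit on adjacent ring atoms.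

What would the group do to the barrier? The forecaster reasoned that N1 must approach C3 and push its substituent toward the aryl ring. The forecaster pictured the trimethylsilyl group as large, with three methyl groups radiating from silicon. It judged the cyanomethyl group slim, and it thought that this group would ask little in the same position. The forecaster argued that the cyano group should lower the unoccupied orbital of the azide and help slightly. The forecaster thought the silyl group would raise the filled orbital of the azide, but it judged that gain to be small. The forecaster concluded that the penalty at the aryl ring would outweigh that gain. The forecaster expected the cyanomethyl member to have the lower barrier, and it guessed a definite size for the gap.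

The energies come now: the level is ωB97M-V/def2-TZVP//B3LYP-D3(BJ)/def2-SVP in the gas phase, the energies are given in electronic energy and a barrier is counted from the separated molecules, unless something else is named. The blind forecast that the cyanomethyl member would have the lower barrier holds: the barrier in electronic energy above the separated molecules at ωB97M-V/def2-TZVP//B3LYP-D3(BJ)/def2-SVP in the gas phase for the cyanomethyl member, 17.7 kcal/mol, is lower than that for the trimethylsilyl member, 20.3 kcal/mol. For the size of the gap, the blind forecast of 2.0 kcal/mol for the gap by which the cyanomethyl member would lie below the other, both barriers taken in electronic energy above the separated molecules at ωB97M-V/def2-TZVP//B3LYP-D3(BJ)/def2-SVP in the gas phase, came out 0.6 kcal/mol too small, which counts as a hit. In the calculation, the barrier in electronic energy above the separated molecules at ωB97M-V/def2-TZVP//B3LYP-D3(BJ)/def2-SVP in the gas phase of the trimethylsilyl member lies 2.6 kcal/mol above that of the cyanomethyl member. A second pair of barrier figures sits beside that gap. The barrier in electronic energy above the separated molecules at B3LYP-D3(BJ)/def2-SVP in the gas phase for the cyanomethyl member, 11.8 kcal/mol, is lower than that for the trimethylsilyl member, 14.0 kcal/mol.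

Now I read each transition state. Bond orders are Wiberg bond orders in the IAO basis and charges are IAO charges, at B3LYP-D3(BJ)/def2-SVP. I begin with the overall position on the path. The transition state is early in both members. The two members are about the same in the mean share of their change in bond order that the two forming bonds have made, the charge on C3, the charge on C4 and the synchronicity, all at the transition state. I note that and move on to what differs. Where does each step end? The reaction energy in electronic energy between the separate, relaxed molecules of the two sides at ωB97M-V/def2-TZVP//B3LYP-D3(BJ)/def2-SVP in the gas phase for the trimethylsilyl member, -66.2 kcal/mol, is higher than that for the cyanomethyl member, -72.8 kcal/mol.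

Back to the transition states, and to the nitrogens at the forming bonds. N1 carries the varied group, so I take that atom now. The charge on N1 at the transition state of the trimethylsilyl member, -0.44 e, is more negative than that at the transition state of the cyanomethyl member, -0.21 e. N5 is the terminal nitrogen of the azide, and it is the partner of C4 in the other forming bond. The charge on N5 at the transition state of the trimethylsilyl member, -0.18 e, is more negative than that at the transition state of the cyanomethyl member, -0.12 e. Does the charge on N5 at the transition state go along with the barrier here?

In this pair the lower barrier in electronic energy above the separated molecules at ωB97M-V/def2-TZVP//B3LYP-D3(BJ)/def2-SVP in the gas phase goes with the less negative charge on N5 at the transition state.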